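Which groups sit on or next to the reacting atoms? The step is drawn as `C/[N:9]=[N+:7](\C)[N-:5]C.C/[CH:3]=[CH:2]\C>>C[N:9]1[N:7](C)[N:5](C)[C@H:2](C)[C@@H:3]1C`. As drawn, from left to right, this step is a 1,3-dipolar cycloaddition of an azimine to an alkene.

What does each molecule on the left look like? The azimine is a chain of three nitrogens, N9, N7 and N5, and each of them bears one methyl group. N9 is double-bonded to N7, N7 carries the positive formal charge and N5 carries the negative one. The alkene has its double bond between C3 and C2. Each of these two carbons bears one methyl group and one hydrogen, and the two methyl groups are drawn cis.

What stands on the right? A single molecule with no formal charges: a five-membered ring of three nitrogens and two carbons. C2 and C3 are drawn as stereocentres, each with a defined configuration.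

Which bonds are new, and which are gone? N9-C3 is a new bond, and N5-C2 is a new bond. No bond breaks outright. C3-C2 drops to a single bond, and N9-N7 drops to a single bond.

By reaction energy is meant the difference between the separate, relaxed molecules of the two sides; both levels are run on one set of geometries, from B3LYP-D3(BJ)/def2-SVP; the energies are electronic, in the gas phase. This step's reaction energy reads -31.0 kcal/mol at B3LYP-D3(BJ)/def2-SVP and -23.0 kcal/mol at B3LYP-D3(BJ)/def2-TZVP: the reaction energy shifts by +8.0 kcal/mol. In this class, with 232 steps counted, the shift has its median at +10.0 kcal/mol; +8.5 kcal/mol to +11.5 kcal/mol holds eight of ten; this step is among those counted and lies under that span. As to a further step of the class, the reaction energy at B3LYP-D3(BJ)/def2-TZVP is estimated as the one at B3LYP-D3(BJ)/def2-SVP plus 10.0 kcal/mol, allowing 1.5 kcal/mol (how far the span above reaches from its median); such a margin covers the move from one level to the other and says nothing of the error left at the second. Worked on this step, -31.0 kcal/mol plus 10.0 kcal/mol makes -21.0 kcal/mol, against -23.0 kcal/mol at B3LYP-D3(BJ)/def2-TZVP; 2.0 kcal/mol apart, outside the margin. On the same geometries the more reliable ωB97M-V/def2-TZVP gives this step a reaction energy of -34.8 kcal/mol.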